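Start with what you can read off the drawings, `O=[S:5]1(=O)[CH2:8][CH:2]=[C:3](F)[C@H:4]1c1ccccc1` and `O=[S:5]1(=O)[CH2:8][CH:2]=[C:3](Cl)[C@H:4]1c1ccccc1`. Each molecule is a five-membered ring that holds one sulfur with two oxygens on it. In the labels, S5 is bonded to the methylene carbon C8 and to C4, and C4 carries a phenyl group. What differs between the two? One atom on C3: fluorine in the fluoro member, chlorine in the chloro member.

How close is that atom to the action? Two bonds break, C8-S5 and C4-S5, and sulfur dioxide leaves. C8-C2 and C3-C4 rise to double bonds, and C2-C3 drops to a single bond. You end with the open chain `[CH2:8]=[CH:2]/[C:3](F)=[CH:4]\c1ccccc1` or `[CH2:8]=[CH:2]/[C:3](Cl)=[CH:4]\c1ccccc1`. The halogen therefore stands on a carbon that keeps all its neighbours, right next to C4, one of the two carbons that lose sulfur.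

What would you expect from the structures alone? The forecaster reasoned that fluorine would withdraw electron density more strongly than chlorine. It thought that fluorine would add little to the conjugation stretching across C2, C3 and C4 at the transition state. The forecaster argued that the larger and more polarizable chlorine would accommodate delocalized electron density at the central carbon more easily. It expected chlorine to stabilize the incipient diene somewhat better. The forecaster concluded that the chloro member should have the lower barrier and the fluoro member the higher one. It guessed a size for that gap as well.

The level is ωB97M-V/def2-TZVP//B3LYP-D3(BJ)/def2-SVP in the gas phase and the energies are given in electronic energy, unless something else is named; a barrier is counted from the reactant at its lowest located minimum. The blind forecast that the chloro member would have the lower barrier does not hold: the barrier in electronic energy above the reactant at its lowest located minimum at ωB97M-V/def2-TZVP//B3LYP-D3(BJ)/def2-SVP in the gas phase for the fluoro member, 33.6 kcal/mol, is lower than that for the chloro member, 34.7 kcal/mol. In the calculation, the barrier in electronic energy above the reactant at its lowest located minimum at ωB97M-V/def2-TZVP//B3LYP-D3(BJ)/def2-SVP in the gas phase of the chloro member lies 1.1 kcal/mol above that of the fluoro member. Now the size of the gap. The blind forecast of 1.3 kcal/mol for the gap by which the chloro member would lie below the other, both barriers taken in electronic energy above the reactant at its lowest located minimum at ωB97M-V/def2-TZVP//B3LYP-D3(BJ)/def2-SVP in the gas phase, came out 2.4 kcal/mol too large.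

Next, turn to the two transition states and go through them one atom at a time. Bond orders are Wiberg bond orders in the IAO basis and charges are IAO charges, at B3LYP-D3(BJ)/def2-SVP. Where does each one sit along the path? The transition state is central in both members. Begin with the two bonds that break, C4-S5 and C8-S5, and with the charges on C8 and S5. The two members are about the same in the share of its change in bond order that C8-S5 has made, the share of its change in bond order that C4-S5 has made, the charge on C8 and the charge on S5, all at the transition state.

That leaves C4, the carbon right beside the changed position. The charge on C4 at the transition state of the fluoro member, -0.21 e, is more negative than that at the transition state of the chloro member, -0.18 e.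

And where does the step end? You have sulfur dioxide and the open diene on the far side in both cases. The reaction energy in electronic energy between the separate, relaxed molecules of the two sides at ωB97M-V/def2-TZVP//B3LYP-D3(BJ)/def2-SVP in the gas phase for the chloro member, 15.2 kcal/mol, is higher than that for the fluoro member, 13.2 kcal/mol.

What about the barriers from the method used for the geometries? The barrier in electronic energy above the reactant at its lowest located minimum at B3LYP-D3(BJ)/def2-SVP in the gas phase for the fluoro member, 18.8 kcal/mol, is lower than that for the chloro member, 19.9 kcal/mol.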